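`COc1cc2c(cc1OC)C(=O)[C@H]([CH2:6][CH:2]1[CH2:4][CH2:3][N:5]([C:1](c3ccccc3)=[O:9])[CH2:8][CH2:7]1)C2`

The molecule joins an indanone, with a pair of methoxy groups on its benzene ring, to a piperidine through a methylene, C6, which runs from the ring carbon beside the ketone to C2 of the piperidine. The piperidine nitrogen, N5, carries a benzoyl group through C1, with its phenyl ring at the far end. Drawn out, it reads: `COc1cc2c(cc1OC)C(=O)[C@H]([CH2:6][CH:2]1[CH2:4][CH2:3][N:5]([C:1](c3ccccc3)=[O:9])[CH2:8][CH2:7]1)C2`. The moving part is the piperidine itself, read around the ring as C7-C8-N5-C3-C4-C2. No bond forms or breaks: this is a piperidine ring passing out of its chair. The chair is the one in which C6 on C2 is axial. A chair with an axial group need not be the lower of the ring's two chairs. From the chair the ring goes over to a twist-boat. OrbMol v2 (a neural network potential) provided both energies and geometries.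

The forecaster looked first at the nitrogen: sharing with the benzoyl carbonyl kept N5 almost flat, the ring was already a little flattened there, and torsions about N5 were softer than in cyclohexane. On that reading the barrier ought to sit somewhat below that of a cyclohexane chair leaving its shape, with the flattened stretch of the transition state placed at the amide. The forecaster then took the start to be the poorer chair, with C6 suffering gauche contacts against the axial hydrogens on C3 and C8. A twist-boat could swing C6 to a pseudo-equatorial place and relieve that, and the flat amide would ease some eclipsing, so the climb from this start was judged smaller than usual. Against this, the forecaster allowed that the indanone arm might fold over the ring in the gas phase and win some dispersion contact in the starting chair, giving back part of the relief. The benzoyl group was read as a spectator that stayed twisted throughout. On those grounds the forecaster committed to one figure for the barrier and one for the end point.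

Now the calculation. Gas-phase electronic energy is meant, counted from the first minimum, unless said otherwise. Leaving the chair, the ring meets a barrier of 6.6 kcal/mol in electronic energy. The path was followed from one starting conformer. The same climb carries a free energy barrier of 6.5 kcal/mol at 298 K (low modes after Grimme). On the barrier in electronic energy the forecaster offered 9.5 kcal/mol, which is 2.9 kcal/mol too high. The step ends 3.0 kcal/mol above its start in electronic energy. The free energy of the step at 298 K comes to 3.1 kcal/mol. The twist-boat sits behind a return barrier of 3.6 kcal/mol in electronic energy. The guess for the end minus the start in electronic energy, 4.0 kcal/mol, proved 1.0 kcal/mol too high. The potential imitates ωB97M-V in def2-TZVPD. Watch the nitrogen and its benzoyl group along the way. In the chair the angle sum at N5 is about 355°, at the top 359°, in the twist-boat about 360°. The twist about N5-C1 (zero when flat) measures about 15° at the top. This is the first leg of a ring inversion; the way on to the other chair was not computed.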